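A: On the left of `C[C@:5]12C[C@H](C(F)(F)F)[C@H:1]([CH:9]=[N:7]1)[N:8]=[N:2]2>>C[C:5]1=[N:7][CH:9]=[CH:1][C@@H](C(F)(F)F)C1.[N:8]#[N:2]`, C5 carries a methyl group and C1 carries a hydrogen. The trifluoromethyl group stands on the carbon next to C1, and a methylene links that carbon to C5.

B: What else joins C5 and C1?

A: Two further bridges of two atoms each. One runs from C5 through N7 and C9 to C1, with a double bond between C9 and N7. The other runs from C5 through N2 and N8 to C1, with a double bond between the two nitrogens. C5 and C1 are the bridgeheads of a bicycle, and each of its three rings has six atoms.

B: Which bonds are lost on the way to the right side?

A: C5-N2 breaks and N8-C1 breaks. The two nitrogens leave as dinitrogen, and N2-N8 rises to a triple bond.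

B: And the ring left behind?

A: Six ring atoms stay: C5, N7, C9, C1, the trifluoromethyl carbon and the methylene. C5-N7 rises to a double bond, C9-N7 drops to a single bond, and C1-C9 rises to a double bond. The single bond C9-N7 then links the two double bonds of the product, and N7 is the one nitrogen left in the ring.

B: Does the carbon with the trifluoromethyl group take part?

A: Every bond at that carbon is drawn alike on both sides, and it remains a stereocentre. The methyl group stays on C5 and the hydrogen stays on C1, but C5 and C1 are stereocentres on the left side only.

B: What does it cost to open C5-N2 and N8-C1?

A: Energies are electronic, at B3LYP-D3(BJ)/def2-SVP; the barrier is counted from the minimum at the reactant end of the path; each number in a solvent rests on single points at the gas-phase geometries and is set against the gas phase; 0.5 kcal/mol or less counts as about the same. For the loss of dinitrogen from the bicycle, the calculation finds a barrier of 6.7 kcal/mol in the gas phase.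

B: For acetonitrile, the conductor-like model raises the barrier by 1.6 kcal/mol; SMD raises it by 2.0 kcal/mol.

A: For toluene, the conductor-like model raises the barrier by 0.9 kcal/mol; SMD raises it by 0.9 kcal/mol.

B: In the conductor-like model the barrier comes out 0.7 kcal/mol higher in acetonitrile than in toluene.

A: By charge is meant the IAO charge.

B: The labelled atoms as drawn are the bridgeheads C5 and C1 with C9, N2, N7 and N8: C5-N2 and N8-C1 break, while C5-N7, N2-N8, C1-C9 and C9-N7 change their bond order.

A: The labelled atoms bear about as much charge, whatever its sign, at the transition state as at the reactant end of the path. In every 100 steps computed alike whose labelled atoms bear about as much charge, signs aside, at the transition state, acetonitrile in the conductor-like model lowers the barrier in 51, raises it in 16 and leaves it about the same in 33: this step belongs to the 16 with the higher barrier; in SMD acetonitrile raises this step's barrier.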